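`F[C:7][F:8].CC[C:3]#[C:5]F`

Two fluorines sit on C7, the carbene carbon, while C3 carries an ethyl group and C5 a single fluorine, and these two carbons share the triple bond: `F[C:7][F:8].CC[C:3]#[C:5]F>>CC[C:3]1=[C:5](F)[C:7]1(F)[F:8]`. As drawn, from left to right, this step is an addition of a singlet carbene to an alkyne (a cyclopropene forms). C7-C3 and C7-C5 form in this step, and C3-C5 drops to a double bond.

The forecaster reasoned that the two fluorines on C7 would stabilize the carbene by donating into its empty orbital, which would make it a reluctant electrophile. It argued that an alkyne would be a poorer partner than an alkene because its pi electrons should be held more tightly. The forecaster judged that the fluorine on C5 would neither greatly speed nor greatly block the attack, and that the ethyl group on C3 would help a little. The forecaster inferred a genuine barrier for this attack. For the energy of the whole step, the forecaster reasoned that two new carbon-carbon sigma bonds at the cost of one pi bond would release a great deal of energy. It expected much of that gain to be eaten by the three-membered ring with its double bond and by the lost fluorine stabilization of the free carbene. The forecaster concluded that the step would be clearly exothermic.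

How high is the climb? For all that comes next, unless something else is named, barriers are counted from the separated molecules and given in electronic energy, in the gas phase, at ωB97M-V/def2-TZVP//B3LYP-D3(BJ)/def2-SVP. The saddle point stands at a barrier of 3.3 kcal/mol above the separated molecules, in electronic energy at ωB97M-V/def2-TZVP//B3LYP-D3(BJ)/def2-SVP in the gas phase. On this barrier, the blind forecast of 12.0 kcal/mol for the barrier in electronic energy above the separated molecules at ωB97M-V/def2-TZVP//B3LYP-D3(BJ)/def2-SVP in the gas phase lies 8.7 kcal/mol over the calculated value.

Zero-point energy is the first term to enter, and the step then has a barrier of 4.1 kcal/mol above the separated molecules, in electronic energy with zero-point energy at ωB97M-V/def2-TZVP//B3LYP-D3(BJ)/def2-SVP in the gas phase. Enthalpy brings a barrier of 3.7 kcal/mol above the separated molecules, in enthalpy at ωB97M-V/def2-TZVP//B3LYP-D3(BJ)/def2-SVP in the gas phase. The free energy of activation is the difference in Gibbs free energy between the transition state and the starting species. With harmonic modes the calculation has a barrier of 14.6 kcal/mol above the separated molecules, in free energy (harmonic, 1 atm) at ωB97M-V/def2-TZVP//B3LYP-D3(BJ)/def2-SVP in the gas phase. Treating the low modes after Grimme yields a barrier of 15.4 kcal/mol above the separated molecules, in free energy (low modes after Grimme, 1 atm) at ωB97M-V/def2-TZVP//B3LYP-D3(BJ)/def2-SVP in the gas phase. A change of standard state brings a barrier of 12.7 kcal/mol above the separated molecules, in free energy (harmonic, 1 M) at ωB97M-V/def2-TZVP//B3LYP-D3(BJ)/def2-SVP in the gas phase and a barrier of 13.5 kcal/mol above the separated molecules, in free energy (low modes after Grimme, 1 M) at ωB97M-V/def2-TZVP//B3LYP-D3(BJ)/def2-SVP in the gas phase.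

The count can also start from the complex that the two molecules form on meeting. Counted that way, the step has a barrier of 5.6 kcal/mol above the complex of the two partners, in electronic energy at ωB97M-V/def2-TZVP//B3LYP-D3(BJ)/def2-SVP in the gas phase. The same zero gives a barrier of 6.8 kcal/mol above the complex of the two partners, in free energy (low modes after Grimme, 1 atm) at ωB97M-V/def2-TZVP//B3LYP-D3(BJ)/def2-SVP in the gas phase.

Where does the step lead? The path ends with a reaction energy of -57.7 kcal/mol between the minima at the two ends of the path, in electronic energy at ωB97M-V/def2-TZVP//B3LYP-D3(BJ)/def2-SVP in the gas phase. The geometry level has a reaction energy of -60.7 kcal/mol between the minima at the two ends of the path, in electronic energy at B3LYP-D3(BJ)/def2-SVP in the gas phase. The two sides show a reaction energy of -60.0 kcal/mol between the separate, relaxed molecules of the two sides, in electronic energy at ωB97M-V/def2-TZVP//B3LYP-D3(BJ)/def2-SVP in the gas phase. The blind forecast of -38.0 kcal/mol for the reaction energy in electronic energy between the separate, relaxed molecules of the two sides at ωB97M-V/def2-TZVP//B3LYP-D3(BJ)/def2-SVP in the gas phase lies 22.0 kcal/mol over the calculated value.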